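Which number is "the barrier" of this step, when I see several quoted for it?

Let us start with the groups around the reacting atoms, before any energy. Take the ring `CO[C:4]1=[CH:9]C[CH:3]=[CH:2]1`. It has five carbons and two double bonds, and a methoxy group stands on C4. C4 is double-bonded to C9 and singly bonded to C2, and C2 is double-bonded to C3. The four-carbon diene therefore has C9 and C3 as its ends, and the methoxy group stands on the carbon right next to C9. Now take the aldehyde `c1coc(C[CH:6]=[O:1])n1`. C6 is double-bonded to O1, and C6 carries a methylene group leading to a five-membered ring that holds oxygen and nitrogen.

The whole step is drawn as `CO[C:4]1=[CH:9]C[CH:3]=[CH:2]1.c1coc(C[CH:6]=[O:1])n1>>CO[C:4]1=[CH:2][C@@H:3]2C[C@H:9]1[C@H:6](Cc1ncco1)[O:1]2`. Two bonds form, C9-C6 and C3-O1. C4-C2 rises to a double bond. C9-C4 drops to a single bond, C2-C3 drops to a single bond, and C6-O1 drops to a single bond. As drawn, from left to right, this step is a hetero-Diels-Alder reaction of a diene with a heterodienophile. In the calculation, the reacting atoms at the transition state form a ring of six atoms, and the shape is endo.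

So two questions are open. How high does this saddle point stand above the two molecules? And how does that height read in each kind of energy? The structure stays the same throughout, and the energy attached to it is what we change.

Here is our convention: energies are given in electronic energy at ωB97M-V/def2-TZVP//B3LYP-D3(BJ)/def2-SVP in the gas phase and a barrier is counted from the separated molecules, unless something else is named. On that footing, the saddle point stands at a 14.2 kcal/mol barrier in electronic energy above the separated molecules at ωB97M-V/def2-TZVP//B3LYP-D3(BJ)/def2-SVP in the gas phase. Next comes a 16.9 kcal/mol barrier in electronic energy with zero-point energy above the separated molecules at ωB97M-V/def2-TZVP//B3LYP-D3(BJ)/def2-SVP in the gas phase. Then comes a 16.0 kcal/mol barrier in enthalpy above the separated molecules at ωB97M-V/def2-TZVP//B3LYP-D3(BJ)/def2-SVP in the gas phase. The next kind is a 30.7 kcal/mol barrier in free energy (harmonic, 1 atm) above the separated molecules at ωB97M-V/def2-TZVP//B3LYP-D3(BJ)/def2-SVP in the gas phase. Treating the low modes differently gives a 31.3 kcal/mol barrier in free energy (low modes after Grimme, 1 atm) above the separated molecules at ωB97M-V/def2-TZVP//B3LYP-D3(BJ)/def2-SVP in the gas phase.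

One choice remains. The standard state of a free energy is the reference concentration at which every species is taken, and for dissolved molecules it is a fixed amount of substance per litre. With that reference, the calculation arrives at a 28.8 kcal/mol barrier in free energy (harmonic, 1 M) above the separated molecules at ωB97M-V/def2-TZVP//B3LYP-D3(BJ)/def2-SVP in the gas phase. Its partner is a 29.4 kcal/mol barrier in free energy (low modes after Grimme, 1 M) above the separated molecules at ωB97M-V/def2-TZVP//B3LYP-D3(BJ)/def2-SVP in the gas phase.

Where does the step lead? The path has a reaction energy that comes to -2.8 kcal/mol in electronic energy between the minima at the two ends of the path at B3LYP-D3(BJ)/def2-SVP in the gas phase. It also has a reaction energy that comes to -6.7 kcal/mol in electronic energy between the minima at the two ends of the path at ωB97M-V/def2-TZVP//B3LYP-D3(BJ)/def2-SVP in the gas phase.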